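Cyano group on one reacting carbon, trifluoromethyl group on another: those are the groups to note in `C/[N+:8]([O-:1])=[CH:3]/C#N.FC(F)(F)[C:2]#[CH:6]>>C[N:8]1[O:1][C:2](C(F)(F)F)=[CH:6][C@@H:3]1C#N`. The step drawn here, read from left to right, is a 1,3-dipolar cycloaddition of a nitrone to an alkyne. Left side, the nitrone: the reacting chain runs O1, N8, C3. N8 carries a methyl group and a formal positive charge and is double-bonded to C3. O1 is terminal, bonded to N8 alone, with a formal negative charge. C3 bears one hydrogen and the cyano group. Right side, a terminal alkyne with its triple bond between C2 and C6. C2 bears the trifluoromethyl group, C6 bears one hydrogen. Note for later: the atoms that meet the alkyne are the two ends of the chain, O1 and C3. C3-C6 forms, joining the hydrogen-bearing carbon of the nitrone to the hydrogen-bearing end of the alkyne. O1-C2 forms, putting the nitrone oxygen on the alkyne carbon that holds the trifluoromethyl group. C3-N8 drops to a single bond. C6-C2 goes from a triple bond to a double bond as drawn. The methyl, cyano and trifluoromethyl groups stay intact as drawn. New in the product: a five-membered ring of N8, O1, C2, C6 and C3, with one double bond, between C2 and C6, and no formal charges. C3 is now a stereocentre holding hydrogen, the cyano group, N8 and C6, and the drawing gives one configuration there. C2 now bears O1 beside the trifluoromethyl group. The geometries come from B3LYP-D3(BJ)/def2-SVP; the barriers, electronic energies in the gas phase, count from the separated molecules. 8.1 kcal/mol at B3LYP-D3(BJ)/def2-SVP, 12.7 kcal/mol at B3LYP-D3(BJ)/def2-TZVP: this step's barrier moves by +4.6 kcal/mol between the two. For that change the class's median is +4.6 kcal/mol over 194 steps computed alike; eight of ten lie between +3.8 kcal/mol and +5.4 kcal/mol; this step lies inside that span. Add the class's median to a barrier at B3LYP-D3(BJ)/def2-SVP: in eight of ten or more of these steps the sum lay within 0.8 kcal/mol of the barrier at B3LYP-D3(BJ)/def2-TZVP; on a next step of the class allow for as much. For this step the sum is 12.7 kcal/mol and the barrier at B3LYP-D3(BJ)/def2-TZVP 12.7 kcal/mol: 0.0 kcal/mol apart, within the allowance.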